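Which bonds change in the step `CCC[C@:9]1(c2ccccc2)[CH2:2][C:6](=O)[O:4]1>>CCC[C:9](c1ccccc1)=[CH2:2].O=[C:6]=[O:4]`, and how high is its barrier?

Two bonds have to break, C2-C6 and C9-O4. No bond forms between atoms that are unjoined in the reactant; C2-C9 rises to a double bond and O4-C6 rises to a double bond. All four of these bonds belong to one ring. The reactant `CCC[C@:9]1(c2ccccc2)[CH2:2][C:6](=O)[O:4]1` is a four-membered lactone, and going round its ring one meets C9, C2, C6 and O4, and then C9 again. C9 is the ring carbon that carries the propyl chain and the phenyl group, and it is a stereocentre as drawn. C2 is the ring methylene. C6 is the carbonyl carbon of the lactone and holds its exocyclic oxygen by a double bond. O4 is the ring oxygen, joined to both C6 and C9. The two bonds that break share no atom, and the two that rise to double bonds are the remaining ring bonds. The ring therefore comes apart into two fragments of two ring atoms each. C6 and O4 leave with the exocyclic oxygen as carbon dioxide, `O=C=O`, whose carbon has two double bonds to oxygen. C2 and C9 stay with the propyl chain and the phenyl group as the alkene `[CH2:2]=[C:9](CCC)c1ccccc1`: C2 is its methylene end, and C9 carries both substituents and is no longer a stereocentre. Neither side bears a formal charge, and every atom of the reactant is found again among the products.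

No structure was relaxed in a solvent: each number there rests on single points at the gas-phase geometries and is set against the gas phase; energies are electronic, at B3LYP-D3(BJ)/def2-SVP, the barrier counted from the minimum at the reactant end of the path; 0.5 kcal/mol or less counts as about the same. The calculation finds a barrier of 27.5 kcal/mol in the gas phase for this step. Acetonitrile lowers the barrier by 6.3 kcal/mol in the conductor-like model and lowers it by 5.3 kcal/mol in SMD. Toluene lowers the barrier by 3.2 kcal/mol in the conductor-like model and lowers it by 2.6 kcal/mol in SMD. Acetonitrile leaves the barrier 3.1 kcal/mol below where toluene leaves it, both in the conductor-like model. The charges are IAO charges.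

The labelled atoms are C9, C2, C6 and O4, the ring atoms of the lactone as drawn; at them C2-C6 and C9-O4 break, C2-C9 rises to a double bond and O4-C6 rises to a double bond. The labelled atoms bear 0.25 e more charge, whatever its sign, at the transition state than at the reactant end of the path. Of every 100 steps computed alike whose labelled atoms bear over 0.10 e more charge, signs aside, at the transition state, acetonitrile in the conductor-like model lowers the barrier in 62, leaves it about the same in 21 and raises it in 17: this step is one of the 62 with the lower barrier; in SMD acetonitrile lowers this step's barrier. This step's gas-phase barrier is better taken from ωB97M-V/def2-TZVP, which on the same geometries gives 34.7 kcal/mol.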